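Let us put the molecule on the board and just read it: `O=C(O)[NH:6][CH2:7][NH:2][CH:3]=O`. In the middle sits the methylene carbon C7, bonded to a nitrogen on each side. N6 carries a hydrogen and the carboxylic acid group. N2 carries a hydrogen and the formyl group, whose carbon is C3. So C7 links two acylated nitrogens, and the formyl carbon C3 sits one atom away from C7, across N2.

Now the products, `[NH:2]=[CH2:7]` and `O=C(O)[NH:6][CH:3]=O`. The formyl group ends up on N6, beside the acid group that was already there, and what is left over is the small imine built from N2 and C7. Written as one line we have `O=C(O)[NH:6][CH2:7][NH:2][CH:3]=O>>[NH:2]=[CH2:7].O=C(O)[NH:6][CH:3]=O`. Reading off the changes: N6-C3 forms, N2-C3 breaks, C7-N6 breaks, and C7-N2 rises to a double bond. No hydrogen changes its place; each nitrogen keeps its own.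

The four atoms N6, C7, N2 and C3 carry all of this. At the saddle point the reacting atoms form a ring of four atoms, with the formyl carbon handed across from N2 to N6 while C7 lets go of N6.

That leaves us with questions the drawing alone leaves open. How high is the barrier for such an exchange? What does the reaction cost from end to end? And how far does the number differ when we keep the structures and change the level?

We need a convention before we write any energy down: unless something else is named, an energy here is an electronic energy at B3LYP-D3(BJ)/def2-SVP in the gas phase, and a barrier is counted from the minimum at the reactant end of the path.

For the geometry's own level, our colleagues' calculation yields a barrier in electronic energy above the minimum at the reactant end of the path at B3LYP-D3(BJ)/def2-SVP in the gas phase that comes to 71.5 kcal/mol. Between the two ends of the path we find a reaction energy of 26.8 kcal/mol in electronic energy between the minima at the two ends of the path at B3LYP-D3(BJ)/def2-SVP in the gas phase.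

Next we take away the dispersion term and keep everything else, and the step has a barrier in electronic energy above the minimum at the reactant end of the path at B3LYP/def2-SVP//B3LYP-D3(BJ)/def2-SVP in the gas phase that comes to 73.1 kcal/mol. Put as a difference, at B3LYP-D3(BJ)/def2-SVP, in electronic energy, the D3(BJ) dispersion term lowers the barrier, counted from the minimum at the reactant end of the path, by 1.6 kcal/mol. The reaction itself comes with a reaction energy of 26.2 kcal/mol in electronic energy between the minima at the two ends of the path at B3LYP/def2-SVP//B3LYP-D3(BJ)/def2-SVP in the gas phase.

Two levels are still open on our board. The single points supply a barrier in electronic energy above the minimum at the reactant end of the path at M06-2X/def2-TZVP//B3LYP-D3(BJ)/def2-SVP in the gas phase that comes to 73.5 kcal/mol, alongside a reaction energy of 26.9 kcal/mol in electronic energy between the minima at the two ends of the path at M06-2X/def2-TZVP//B3LYP-D3(BJ)/def2-SVP in the gas phase. As a shift, set against B3LYP-D3(BJ)/def2-SVP, M06-2X/def2-TZVP//B3LYP-D3(BJ)/def2-SVP raises the barrier, counted from the minimum at the reactant end of the path, by 2.0 kcal/mol, both in electronic energy in the gas phase.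

The remaining level on our board assigns this step a barrier in electronic energy above the minimum at the reactant end of the path at ωB97M-V/def2-TZVP//B3LYP-D3(BJ)/def2-SVP in the gas phase that comes to 72.8 kcal/mol, and with it a reaction energy of 25.9 kcal/mol in electronic energy between the minima at the two ends of the path at ωB97M-V/def2-TZVP//B3LYP-D3(BJ)/def2-SVP in the gas phase. For the shift we write that set against B3LYP-D3(BJ)/def2-SVP, ωB97M-V/def2-TZVP//B3LYP-D3(BJ)/def2-SVP raises the barrier, counted from the minimum at the reactant end of the path, by 1.3 kcal/mol, both in electronic energy in the gas phase.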